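`C[N:3]([C:2](C(F)F)=[O:8])[SiH:4](C)C>>C/[N:3]=[C:2](\C(F)F)[O:8][SiH:4](C)C`

`C[N:3]([C:2](c1ccc([N+](=O)[O-])cc1)=[O:8])[SiH:4](C)C>>C/[N:3]=[C:2](\c1ccc([N+](=O)[O-])cc1)[O:8][SiH:4](C)C`

As drawn, from left to right, either reaction is a 1,3-shift of a silyl group from nitrogen to oxygen.

In the difluoromethyl member and the 4-nitrophenyl member alike, the reacting part is the same. A dimethylsilyl group, with silicon Si4 carrying two methyl groups and one hydrogen, is bonded to the amide nitrogen N3. N3 also carries a methyl group and is bonded to the carbonyl carbon C2, whose oxygen is O8. Each starting material is a silyl amide, with the silicon on nitrogen.

In the one step drawn for each member, Si4-O8 forms and Si4-N3 breaks. C2-O8 drops to a single bond, and N3-C2 rises to a double bond. Si4 keeps its two methyl groups and its hydrogen, and N3 keeps its methyl group.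

One group differs, and it is attached directly to C2. In the difluoromethyl member, C2 carries a carbon bearing two fluorines and one hydrogen. In the 4-nitrophenyl member, C2 carries a benzene ring with a nitro group at the para position, across the ring from C2. C2 is a reacting atom: it stays bonded to N3 and O8 while those two links switch between single and double. The bond from C2 to the changed group is drawn alike on both sides.

Each product is a silyl imidate. C2 bears the changed group, a double bond to N3 and a single bond to O8, and O8 carries the dimethylsilyl group.

At 1.0 kcal/mol or less a gap counts as too close to call; no structure is optimised anew in the solvent model: the geometries are the gas-phase ones; the zero of both barriers is the reactant at its lowest located minimum; electronic energy and the level B3LYP-D3(BJ)/def2-SVP apply to every barrier here. In the gas phase the calculation gives 18.4 kcal/mol for the difluoromethyl member and 15.1 kcal/mol for the 4-nitrophenyl member: the 4-nitrophenyl member has the lower barrier, by 3.3 kcal/mol. The difluoromethyl member's barrier stands at 18.9 kcal/mol and the 4-nitrophenyl member's at 15.6 kcal/mol in a conductor-like polarizable continuum model of toluene; the gap is 3.3 kcal/mol, and the lower barrier is the 4-nitrophenyl member's. From the gas phase to the conductor-like model of toluene the difluoromethyl member's barrier moves by +0.5 kcal/mol and the 4-nitrophenyl member's by +0.5 kcal/mol; the gap, the 4-nitrophenyl member's barrier less the difluoromethyl member's, stays at -3.3 kcal/mol: unchanged to the tenth. Across 244 counted pairs of 171 reactions in this class, the same change of medium moves a barrier by 0.4 kcal/mol in the median and a pair's gap by 0.1 kcal/mol, sizes without sign; eight of ten gaps move by 0.3 kcal/mol or less; of the 162 pairs whose gap is called in the gas phase, the order in the conductor-like model of toluene is the same in 155, the reverse in none and too close to call in 7; this pair is among those counted. With a further pair of the class in view, take the gap in the gas phase as the estimate of the gap in the conductor-like model of toluene, usually to within 0.3 kcal/mol; against a gap's 0.1 kcal/mol, a barrier's own median move is 0.4 kcal/mol: twice as much or more; how true the continuum model is lies outside these numbers. Worked on this pair: a move of 0.0 kcal/mol, within the allowance of 0.3 kcal/mol; the 4-nitrophenyl member has the lower barrier in the gas phase and in the conductor-like model of toluene alike: the order holds.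

How often such an estimate holds was counted on some computed cases of the class; for further cases it may hold less often.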